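`O=Cc1[nH]c[n:2][cH:6]1>>O=Cc1[nH][cH+][nH:2][c-:6]1` is the first reaction, `C[C:10](=[O:1])[C:11](=O)[CH:7]=[O:4]>>C[C@:10]1([O+:4]=[CH-:7])[O:1][C:11]1=O` the second. Which barrier is the higher, that of the hydrogen shift from carbon to nitrogen on the imidazole ring or that of the formyl migration with ring closure in the open-chain tricarbonyl compound, and does the order stay the same from electronic energy to free energy?

Start with the ring compound of the first reaction. The reactant `O=Cc1[nH]c[n:2][cH:6]1` is an imidazole, a five-membered ring of three carbons and two nitrogens, carrying a formyl group on one ring carbon. Going round from that carbon: next comes the nitrogen that bears a hydrogen, then a ring carbon with its own hydrogen, then N2, which has no hydrogen, then C6 with H6 on it, and C6 closes the ring back to the formyl-bearing carbon. C6 and N2 are direct neighbours in the ring. Two bonds change. C6-H6 breaks and N2-H6 forms. The ring skeleton and the formyl group keep their connections. The product `O=Cc1[nH][cH+][nH:2][c-:6]1` has a hydrogen on both nitrogens. The carbon between them is drawn with a positive charge, and C6, now bare of hydrogen, is drawn with a negative charge. Both formal charges are new: the starting imidazole is drawn with none. The count of bonds to hydrogen is four on either side. At the start they sit on the formyl carbon, one nitrogen and two ring carbons; at the end on the formyl carbon, two nitrogens and one ring carbon.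

Now the chain compound of the second reaction. The reactant `C[C:10](=[O:1])[C:11](=O)[CH:7]=[O:4]` is an open chain of four carbons: a methyl group, the ketone carbon C10 with its oxygen O1, a second ketone carbon C11 with an unlabelled oxygen, and the aldehyde carbon C7 with its hydrogen and its oxygen O4. Three carbonyl groups stand in a row, and there is no ring anywhere. Two bonds form and one breaks. C11-C7 breaks, C10-O4 forms and O1-C11 forms. C10-O1 drops to a single bond. Read in words: the formyl unit leaves C11 and is taken up by C10, through its oxygen O4 and not through its carbon C7, while O1 bridges across to C11. The product `C[C@:10]1([O+:4]=[CH-:7])[O:1][C:11]1=O` holds a three-membered ring of C10, O1 and C11, a lactone in which C11 keeps its outside carbonyl oxygen. C10 now carries four single bonds: to the methyl group, to O1, to C11 and to O4. O4 is drawn with a positive charge and a double bond to C7. C7 is drawn with a negative charge, keeps its one hydrogen, and has O4 for its sole heavy-atom neighbour. The four bonds to hydrogen, three in the methyl group and one on C7, are the same four at start and end.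

Note to self on what the drawings share. Each reaction starts from one neutral molecule that bears a formyl group, and each gives one isomer of it. Each product is drawn with a pair of opposite formal charges that the starting material lacks, the negative one on a carbon. Each starting molecule has four bonds to hydrogen.

And where they part. One is a ring, the other a chain. Nitrogen is present in the imidazole and absent from the chain. The first reaction keeps its heavy-atom skeleton and moves one hydrogen to the neighbouring ring atom. The second reaction rebuilds its skeleton, closing a ring and cutting a carbon-carbon bond, and leaves every hydrogen on the atom where it was. The formyl group is a bystander on the imidazole and the migrating unit in the chain. Two bonds form or break in the hydrogen shift, three in the migration.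

Sorting the pair by the atoms involved, one or more of the bonds that form or break in the first reaction end at a hydrogen atom, in the second reaction none does; both start from one molecule and end as one.

All barriers here stand at ωB97M-V/def2-TZVP on geometries from B3LYP-D3(BJ)/def2-SVP in the gas phase; each barrier is counted from the minimum at the reactant end of the path. A frequency calculation at B3LYP-D3(BJ)/def2-SVP gives the zero-point and thermal terms; the temperature is 298.15 K.

The barrier of the first reaction, kind by kind, in kcal/mol: 85.5 (electronic energy), 81.3 (with zero-point energy), 81.4 (enthalpy), 81.3 (free energy, harmonic, 1 atm), 81.3 (free energy, low modes after Grimme, 1 M).

The second reaction's barrier in kcal/mol: electronic energy 82.8; with zero-point energy 81.7; enthalpy 80.9; free energy (harmonic, 1 atm) 83.4; free energy (low modes after Grimme, 1 M) 82.9.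

Moving the standard state from 1 atm to 1 M leaves both free-energy barriers as they are: in each reaction one species goes in and one saddle point comes out. The low modes' treatment after Grimme moves the first reaction's barrier by 0.0 and the second's by -0.5 kcal/mol in the last step, apart from the standard state.

For the hydrogen shift on the imidazole ring set beside the formyl migration in the chain, in electronic energy the first reaction's barrier is the higher by 2.7 kcal/mol; in free energy (low modes after Grimme, 1 M) the second reaction's is, by 1.6 kcal/mol: the order has turned round.

H6 goes from C6 to N2 within one molecule, and among the 624 reactions from one molecule, where a hydrogen goes from carbon to nitrogen, the zero-point step has a median of -3.9 and its first and last tenth at -4.9 and -3.1 kcal/mol: the first reaction's, -4.2 kcal/mol, lies between these two tenths. Over in the tricarbonyl chain the reacting atoms O1, C10, C11, C7 and O4 form a ring of five atoms at the transition state: -1.1 kcal/mol is the second reaction's zero-point step; the 206 reactions from one molecule with no hydrogen among the atoms whose bonds form or break, whose changing bonds close a ring of five, have a median of -2.5, with the first tenth at -4.4 and the last at -0.4 kcal/mol: it lies between the two tenths.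

Side by side for the hydrogen shift and the formyl migration, with zero-point energy the first reaction's barrier changes by -4.2 and the second reaction's by -1.1 kcal/mol: the lower step, by 3.1 kcal/mol, is the first reaction's. Of the four bonds to hydrogen drawn in the formylimidazole, C6-H6 breaks: the first reaction has four modes above 2,500 cm-1 in the reactant and three at the saddle point; the second has four and four; in both the first count equals the number of bonds to hydrogen atoms; the first reaction has one such mode fewer at its saddle point and one bond to hydrogen that breaks, C6-H6; the second reaction has none fewer and none that breaks. Weighing the bonds to hydrogen against the remainder of each molecule, the modes above 2,500 cm-1 move the first reaction's barrier by -4.6 and the second's by +0.1 kcal/mol: the first reaction's part is the lower by 4.7 kcal/mol; all other modes together move the first's by +0.4 and the second's by -1.2 kcal/mol. For my pair, a hydrogen shift beside a migration among carbon and oxygen atoms, the zero-point step is the lower where a hydrogen is among the atoms whose bonds form or break, as in 79 of 100 pairs of this kind. The modes above 2,500 cm-1 are the stretches of the bonds to hydrogen; in the first reaction the one such bond that breaks has no stretch of that kind at the saddle point: it has become the motion over the barrier, which carries no zero-point energy: so the first reaction's barrier with zero-point energy falls.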